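The forecaster thought first of the bare dipole and judged it extremely reactive. The reaction as drawn is `[CH2:2]=[NH+:9][CH2-:6].C[C:1](Oc1ccccc1)=[CH2:8]>>C[C@@:1]1(Oc2ccccc2)[CH2:6][NH:9][CH2:2][CH2:8]1`. As drawn, from left to right, this step is a 1,3-dipolar cycloaddition of an azomethine ylide to an alkene. Partner A is `[CH2:2]=[NH+:9][CH2-:6]`, which bears C2, C6 and N9, and partner B is `[CH2:8]=[C:1](C)Oc1ccccc1`, which bears C1 and C8.

The drawing places a formal positive charge on N9 and a formal negative charge on C6, and N9 links C2 to C6. C1 carries a methyl group and a phenoxy group, and C8 is a terminal methylene. Two new bonds form, C2-C8 and C6-C1, and they close a five-membered ring that contains N9. C2-N9 and C8-C1 each drop to a single bond.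

The forecaster expected additions of such a dipole to have low barriers. It reasoned that the oxygen lone pair on the phenoxy group would push electron density into the double bond of partner B. That should make partner B a poor match for an electron-rich dipole and raise the barrier somewhat. The loss of translational and rotational freedom in a two-molecule step should add a further cost in free energy. The forecaster weighed these costs against the reactive dipole to reach its estimate of the barrier.

The two new bonds were expected to be distinctly unequal. The forecaster reasoned that C8 would be easy to approach and would be the more nucleophilic end of the double bond. C2-C8 should therefore be the more advanced bond. C6-C1 was thought to lag because of the two groups on C1 and because the oxygen should stabilize partial positive character there. A dipole so reactive and a ring closure so strongly exothermic should place the transition state early.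

The calculation traces the route from the two molecules to the ring. The path has a single stage. The setting, unless another is named: free energy (low modes after Grimme, 1 atm), ωB97M-V/def2-TZVP//B3LYP-D3(BJ)/def2-SVP, the gas phase, with a barrier measured from the separated molecules. Keeping the structures of the saddle point and of the minima on both sides as B3LYP-D3(BJ)/def2-SVP gave them, the barrier in free energy (low modes after Grimme, 1 atm) above the separated molecules in the gas phase is 15.0 kcal/mol at B3LYP-D3(BJ)/def2-SVP, 13.7 kcal/mol at B3LYP-D3(BJ)/6-31G(d), 16.5 kcal/mol at M06-2X/6-311+G(d,p), 14.2 kcal/mol at PBE0-D3(BJ)/def2-SVP and 17.9 kcal/mol at ωB97M-V/def2-TZVP. The blind forecast of 17.0 kcal/mol for the barrier in free energy (low modes after Grimme, 1 atm) above the separated molecules at ωB97M-V/def2-TZVP//B3LYP-D3(BJ)/def2-SVP in the gas phase proved 0.9 kcal/mol too low, which counts as a hit.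

The energy spent on reshaping the molecules comes next: the electronic distortion energy of partner B at B3LYP-D3(BJ)/def2-SVP in the gas phase, 7.8 kcal/mol, is larger than that of partner A, 5.9 kcal/mol. The other term at the saddle point is an electronic interaction energy of -12.9 kcal/mol between the two distorted partners at the transition state at B3LYP-D3(BJ)/def2-SVP in the gas phase. Across the whole step, ring closure brings a reaction energy that comes to -50.5 kcal/mol in free energy (low modes after Grimme, 1 atm) between the separate, relaxed molecules of the two sides at ωB97M-V/def2-TZVP//B3LYP-D3(BJ)/def2-SVP in the gas phase.

The geometry of the new bonds answers the question of their lengths. The path ends at a C2-C8 distance of 1.56 Å at the product end of the path, and the optimised saddle point has a C2-C8 distance of 2.53 Å at the transition state. The forecast of 2.15 Å for C2-C8 proved 0.38 Å too short. The second new ring bond ends at a C6-C1 distance of 1.55 Å at the product end of the path, and the saddle point has a C6-C1 distance of 2.41 Å at the transition state. The forecast of 2.50 Å for C6-C1 proved 0.09 Å too long, which counts as a hit. Side by side, C2-C8 at the transition state, 2.53 Å, is longer than C6-C1, 2.41 Å. The guess that C2-C8 would be the more advanced bond did not hold.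

The frontier orbitals of the separate molecules include the HOMO of partner A at -4.3 eV at B3LYP-D3(BJ)/def2-SVP and the LUMO of partner B at -0.3 eV at B3LYP-D3(BJ)/def2-SVP. Between the two possible pairings, the gap from the HOMO of partner B to the LUMO of partner A at B3LYP-D3(BJ)/def2-SVP, 6.3 eV, is larger than the gap from the HOMO of partner A to the LUMO of partner B at B3LYP-D3(BJ)/def2-SVP, 4.0 eV. Charges and bond orders come next, and by bond order is meant the Wiberg bond order in the IAO basis, by charge the IAO charge, at B3LYP-D3(BJ)/def2-SVP. Between the two molecules, partner A has given up 0.15 e of charge at the transition state, and partner B has taken up 0.15 e of charge at the transition state.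

At the saddle point, the structure has C2-C8 with a bond order of 0.24 at the transition state and C6-C1 with a bond order of 0.24. The bonds of the original frameworks stand at C2-N9 with a bond order of 1.36, C8-C1 with a bond order of 1.64 and N9-C6 with a bond order of 1.35. At the transition state, C6-C1 and C2-C8 are about equally far along, and the two forming bonds have made 25% of their change in bond order on average at the transition state. The blind forecast that the transition state would be early holds: the saddle point is early.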